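A: The bonds to name stand in `C[C:2]1=[CH:4][C@H:6](C)[S:7](=O)(=O)[CH2:1]1>>C[C:2](/[CH:4]=[CH:6]\C)=[CH2:1].O=[S:7]=O`. C6-S7 and C1-S7 break. C6-C4 rises to a double bond, C2-C1 rises to a double bond, and C4-C2 drops to a single bond.

B: What leaves, and what stays behind?

A: S7 leaves with both its oxygens, as `O=S=O`. The carbons C1, C2, C4 and C6 stay joined as a chain, in `[CH2:1]=[C:2](C)/[CH:4]=[CH:6]\C`. The reactant `C[C:2]1=[CH:4][C@H:6](C)[S:7](=O)(=O)[CH2:1]1` is a five-membered ring. Methyl groups stand on C2 and C6. The step drawn here, read from left to right, is a cheletropic loss of sulfur dioxide from a 3-sulfolene to a diene.

B: Then the questions. How high is the barrier? From which starting point is the count made? How does the number move when the level of theory changes, and when a solvent comes in?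

A: The convention comes first. The level is ωB97M-V/def2-TZVP//B3LYP-D3(BJ)/def2-SVP in the gas phase and the energies are given in electronic energy, unless something else is named; a barrier is counted from the reactant at its lowest located minimum. For this step the calculation gives a barrier in electronic energy above the reactant at its lowest located minimum at ωB97M-V/def2-TZVP//B3LYP-D3(BJ)/def2-SVP in the gas phase that comes to 38.9 kcal/mol.

B: There is one reactant here and no partner. Is there a second place to start from?

A: There is. The path runs down from the saddle point to a minimum at its reactant end, and that minimum is a starting point of its own. The number for it is a barrier in electronic energy above the minimum at the reactant end of the path at ωB97M-V/def2-TZVP//B3LYP-D3(BJ)/def2-SVP in the gas phase that comes to 38.7 kcal/mol.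

B: Now hold the geometries and vary the level. What comes out?

A: With the saddle point and the minima on both sides kept as optimised at B3LYP-D3(BJ)/def2-SVP, the barrier in electronic energy above the reactant at its lowest located minimum in the gas phase comes to 24.2 kcal/mol at B3LYP-D3(BJ)/def2-SVP, 27.4 kcal/mol at B3LYP/6-31G(d), 29.5 kcal/mol at B3LYP-D3(BJ)/def2-TZVP, 33.3 kcal/mol at M06-2X/6-311+G(d,p) and 38.9 kcal/mol at ωB97M-V/def2-TZVP.

B: Set each one against the level of the geometries. What is the shift?

A: Set against B3LYP-D3(BJ)/def2-SVP, B3LYP/6-31G(d)//B3LYP-D3(BJ)/def2-SVP raises the barrier, counted from the reactant at its lowest located minimum, by 3.3 kcal/mol, both in electronic energy in the gas phase. Next, set against B3LYP-D3(BJ)/def2-SVP, B3LYP-D3(BJ)/def2-TZVP//B3LYP-D3(BJ)/def2-SVP raises the barrier, counted from the reactant at its lowest located minimum, by 5.3 kcal/mol, both in electronic energy in the gas phase. Then, set against B3LYP-D3(BJ)/def2-SVP, M06-2X/6-311+G(d,p)//B3LYP-D3(BJ)/def2-SVP raises the barrier, counted from the reactant at its lowest located minimum, by 9.1 kcal/mol, both in electronic energy in the gas phase.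

B: And with a solvent around the molecule, what happens to the barrier?

A: The first solvent comes in two models. Going from the gas phase to a conductor-like polarizable continuum model of acetonitrile at B3LYP-D3(BJ)/def2-SVP, in electronic energy, raises the barrier, counted from the reactant at its lowest located minimum, by 1.1 kcal/mol. Going from the gas phase to the SMD (solvation model based on density) continuum model of acetonitrile at B3LYP-D3(BJ)/def2-SVP, in electronic energy, moves the barrier, counted from the reactant at its lowest located minimum, by 0.9 kcal/mol, which counts as about the same.

B: And the second solvent, also in two models?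

A: Going from the gas phase to a conductor-like polarizable continuum model of toluene at B3LYP-D3(BJ)/def2-SVP, in electronic energy, moves the barrier, counted from the reactant at its lowest located minimum, by 0.7 kcal/mol, which counts as about the same. Going from the gas phase to the SMD (solvation model based on density) continuum model of toluene at B3LYP-D3(BJ)/def2-SVP, in electronic energy, moves the barrier, counted from the reactant at its lowest located minimum, by 0.5 kcal/mol, which counts as about the same.

B: Last question: where does the step lead, and what is the energy between its two ends?

A: It leads to `C=C(C)/C=C\C` and `O=S=O`. One figure for the step is a reaction energy of 4.4 kcal/mol in electronic energy between the minima at the two ends of the path at B3LYP-D3(BJ)/def2-SVP in the gas phase. Beside it stands a reaction energy of 16.8 kcal/mol in electronic energy between the minima at the two ends of the path at ωB97M-V/def2-TZVP//B3LYP-D3(BJ)/def2-SVP in the gas phase.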